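`O=[C:4]([CH:6]=[N+:9]=[N-:3])[CH2:2]CC1CCC1`

Read as drawn, the reactant carries a carbonyl group at C4, and C4 has two carbon neighbours: C6, which bears one hydrogen and the diazo group, and C2, a methylene carbon at the head of a chain. The step, with its labelled atoms, is `O=[C:4]([CH:6]=[N+:9]=[N-:3])[CH2:2]CC1CCC1>>[N:3]#[N:9].O=[C:4]=[CH:6][CH2:2]CC1CCC1`. As drawn, from left to right, this step is a Wolff rearrangement. On the left stands one molecule, the diazo ketone `[N-:3]=[N+:9]=[CH:6][C:4](=O)[CH2:2]CC1CCC1`. Its diazo group runs from C6 through N9, which has the formal positive charge, to N3, which has the formal negative charge. Beyond C2 the chain holds one further methylene carbon, and that carbon is bonded to a cyclobutane ring. On the right stand two molecules. One is dinitrogen, `[N:3]#[N:9]`, in which N3 and N9 are joined by a triple bond; the reactant has a double bond between them. The other is the ketene `O=[C:4]=[CH:6][CH2:2]CC1CCC1`, with oxygen doubly bonded to C4. C6-N9 breaks. C2-C4 is lost and C2-C6 forms as the new bond: C2 passes from C4 to C6. C4-C6 rises to a double bond. In the ketene, C6 bears one hydrogen, C2 and C4, and the product side has no formal charges. Reaction energies are differences between the separate, relaxed molecules of the two sides; all energies are electronic energies in the gas phase; both levels are run on one set of geometries, from B3LYP-D3(BJ)/def2-SVP. From B3LYP/def2-SVP to B3LYP-D3(BJ)/def2-SVP this step's reaction energy goes from -23.8 kcal/mol to -21.4 kcal/mol; that is a shift of +2.4 kcal/mol. Over 110 counted steps of this class, shifts run from +2.1 kcal/mol to +3.8 kcal/mol in eight cases of ten, with a median of +3.0 kcal/mol; this step is among those counted and lies inside that span. With a further step of this class in hand, the class's rule gives that step's reaction energy at B3LYP-D3(BJ)/def2-SVP as the one at B3LYP/def2-SVP plus 3.0 kcal/mol, allowing 0.9 kcal/mol, as far as that span reaches from the median; the margin tells how well the one level can stand in for the other in this class, not how accurate either is. Applied to this step, the rule turns -23.8 kcal/mol into -20.8 kcal/mol (plus 3.0 kcal/mol); the calculation at B3LYP-D3(BJ)/def2-SVP has -21.4 kcal/mol, a gap of 0.6 kcal/mol, inside the margin. On the same geometries the more reliable ωB97M-V/def2-TZVP gives this step a reaction energy of -32.3 kcal/mol.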